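Notes to self on this fragmentation. Start from the drawing: `C=[C:7](/[CH:5]=[CH:9]\C)[CH:6](N)[NH2:4]`. C6 carries two amino groups, one of them N4 with the hydrogen H4. C6 is bonded to C7, which also bears a terminal methylene group. C7 is joined to C5, and C5 is double-bonded to C9, which carries a methyl group. The products are `[H]/[N:4]=[CH:6]/N` and `C=[C:7]=[CH:5][CH2:9]C`.

Reading reactant against products: C9-H4 forms, N4-H4 breaks, C6-C7 breaks. C6-N4 rises to a double bond, C7-C5 rises to a double bond, and C5-C9 drops to a single bond. The reacting atoms H4, N4, C6, C7, C5 and C9 form a ring of six atoms at the transition state.

What would one say from the structures alone? The forecaster reasoned that the second amino group on the departing carbon should help that fragment leave. It reasoned that the methyl group on the accepting carbon should ease the arrival of the hydrogen. Against this, the forecaster argued that the cumulated diene product should be an uncomfortable one, and that the hydrogen would have to come off a nitrogen. The forecaster concluded that the driving force would be moderate and that an uncatalysed thermal process of this kind should demand a lot of heat. On the sequence, the forecaster expected the hydrogen transfer to run before the carbon-carbon cleavage. It reasoned that pulling heavy atoms apart should cost more, and that the amino help would arrive only once the carbon-nitrogen double bond is building. The forecaster also expected a transition state near the middle of the path and a single pass with no intermediate.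

Conventions, so I do not mix things up afterwards: energies are given in electronic energy at B3LYP-D3(BJ)/def2-SVP in the gas phase, unless something else is named, and a barrier is counted from the minimum at the reactant end of the path. Also, bond orders are Wiberg bond orders in the IAO basis and charges are IAO charges.

Now walk the path from the reactant end. The thing to look at on the way up is how the two bonds to H4 stand next to the carbon-carbon bond. 50% into the stretch of the path in which the bonds change, the electronic energy at B3LYP-D3(BJ)/def2-SVP in the gas phase stands at 42.4 kcal/mol above the minimum at the reactant end of the path; C9-H4 is 1.77 Å long (bond order 0.12), N4-H4 is 1.07 Å long (0.77), C6-C7 is 2.27 Å long (0.43).

Where is the top? The transition state comes at 64% of the stretch of the path in which the bonds change. The climb to it comes out as a barrier in electronic energy above the minimum at the reactant end of the path at B3LYP-D3(BJ)/def2-SVP in the gas phase that comes to 46.3 kcal/mol. Single points on the same geometries give a barrier in electronic energy above the minimum at the reactant end of the path at ωB97M-V/def2-TZVP//B3LYP-D3(BJ)/def2-SVP in the gas phase that comes to 55.0 kcal/mol. On the height, the blind forecast of 44.0 kcal/mol for the barrier in electronic energy above the minimum at the reactant end of the path at B3LYP-D3(BJ)/def2-SVP in the gas phase was 2.3 kcal/mol too low.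

Past the top, look again at H4 between its two partners and at what remains between C6 and C7. 74% into the stretch of the path in which the bonds change, the electronic energy at B3LYP-D3(BJ)/def2-SVP in the gas phase stands at 39.0 kcal/mol above the minimum at the reactant end of the path; C9-H4 is 1.23 Å long (bond order 0.64), N4-H4 is 1.48 Å long (0.25), C6-C7 is 2.46 Å long (0.11).

To pin the sequence down I want the midpoints of the individual bond changes. For the heavy-atom bond, C6-C7 reaches half of its change at 45% of the stretch of the path in which the bonds change. For the new bond to hydrogen, C9-H4 reaches half of its change at 69% of that stretch. For the bond to nitrogen, N4-H4 reaches half of its change at 68% of that stretch.

Now the sequence itself. The blind forecast that C9-H4 would change before C6-C7 along the path does not hold: along the path C6-C7 changes before C9-H4. A look at the saddle point alone says that at the transition state, C6-C7 is further along than C9-H4.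

As for the position of the saddle point, the blind forecast that the transition state would be central holds: judged by how far the bond changes have come, the transition state is central.

That leaves the number of stages. The forecast that the path would run in one stage holds: along the path the bonds change in one stage.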